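`[Pd:6]<-1(<-[P:5](C(C)(C)C)(C(C)(C)C)C)([c:3]2cc3SNC(c4ccccc4)=Nc3cc2)([Br:4])<-[CH2:2]=[CH2:1]1`

The organic partner is an aryl group, bound to palladium Pd6 through its ring carbon C3. That aryl is a benzene ring fused to a second ring, which runs through sulfur, a nitrogen carrying hydrogen, a carbon carrying a phenyl group, and another nitrogen back to the benzene ring. Sulfur and the nitrogen carrying hydrogen are bonded to each other. Ethene sits on the same metal, held side-on through C1 and C2. Here is the step, from the aryl palladium ethene complex to its insertion product: `[Pd:6]<-1(<-[P:5](C(C)(C)C)(C(C)(C)C)C)([c:3]2cc3SNC(c4ccccc4)=Nc3cc2)([Br:4])<-[CH2:2]=[CH2:1]1>>[Pd:6]<-1<-2([CH2:1][CH2:2][c:3]32[cH]1c1c(cc3)N=C(NS1)c1ccccc1)([Br:4])<-[P:5](C)(C(C)(C)C)C(C)(C)C`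

The step is the shift of an aryl carbon from palladium to a bound alkene. At the start Pd6 holds di-tert-butylmethylphosphine and bromide. The origin of energies and coordinates is OrbMol v2, a neural network potential. Now for the atoms in play, with the rest of the aryl group just along for the ride. In the drawing C3-C2 forms while Pd6-C2 breaks, Pd6-C3 loosens and C1-C2 drops from a double to a single bond. This is one step of the cycle, from a complex treated as formed. At the end, C1 carries the metal, and C1 and C2 form a chain from Pd6 to the ring carbon C3.

The drawing leaves me with some questions. What lies opposite what on the metal, before and after? On Pd6, C3 lies opposite Br4 at the start and C1 opposite P5 at the end; forms with the ligands rearranged were not examined. How is the alkene set at the start? At the start the alkene already lies in the plane of the other ligands, and the cost of turning it from an upright form is not counted. And where does the aryl ring end up? The ring that moved stays on Pd6 at the end, side-on through C3 and its neighbour.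

Now the shape at the three points, beginning with the bond being made. C3-C2 is 2.67 Å in the reactant form, 1.98 Å at the saddle and 1.52 Å in the product form. On the metal side, Pd6-C3 is 2.01 Å in the reactant form and 2.11 Å in the transition state, and Pd6-C2 passes from 2.41 Å in the reactant form to 2.36 Å in the transition state and to 2.70 Å in the product form. C1-C2 moves from 1.35 Å in the reactant form to 1.42 Å in the transition structure and to 1.51 Å in the product form, and Pd6-C1 is 2.09 Å at the saddle point and 2.03 Å in the product form. Next come the phosphorus and bromide ligands. Pd6-P5 is 2.32 Å in the reactant form, 2.38 Å at the transition state and 2.47 Å in the product form, and Pd6-Br4 comes to 2.49 Å in the transition structure, against 2.55 Å in the reactant form and 2.45 Å in the product form. In the reactant form the angle P5-Pd6-Br4 is 94°, at the transition state 95°, in the product form 96°.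

OrbMol v2 aims to copy ωB97M-V/def2-TZVPD, and a small network trained at this level on similar steps corrected the electronic energies. On to the energies, then. Energies are gas-phase electronic energy, counted from the first minimum, unless said otherwise. The forward step carries a barrier that comes to 13.3 kcal/mol in electronic energy. A single starting conformer underlies the barrier. The end lies 9.5 kcal/mol below the start in electronic energy. That leaves 22.8 kcal/mol in electronic energy for the reverse step. The thermal terms come from the uncorrected potential. With those terms added, the forward step carries a free energy barrier of 14.0 kcal/mol at 298 K and one atmosphere (low modes after Grimme). In free energy at 298 K, the end minus the start is -9.1 kcal/mol.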